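Student: The same two molecules can join in four ways here; how do I tell the four apart, and how high is each barrier?

Start with the drawn structures. The first partner is `Clc1ccc([CH:6]=[N+:3]=[N-:4])cc1`. Its carbon C6 bears one hydrogen and the chlorophenyl ring, and it is joined to N3, which is joined to the terminal N4. The second partner is `C[C:1]1=[CH:7]C1`, a ring of three carbons. C1 carries the methyl group, C7 carries a hydrogen, and a methylene group links the two.

In every path the ends C6 and N4 each bond to one of the two alkene carbons, and the reacting atoms form a ring of five atoms at the transition state. The fork has two branches. In path 2 and path 1 the new bonds are C6-C1 and N4-C7, as in `Clc1ccc([CH:6]=[N+:3]=[N-:4])cc1.C[C:1]1=[CH:7]C1>>C[C@:1]12C[C@H:7]1[N:4]=[N:3][C@@H:6]2c1ccc(Cl)cc1`. In path 4 and path 3 the new bonds are C6-C7 and N4-C1, as in `Clc1ccc([CH:6]=[N+:3]=[N-:4])cc1.C[C:1]1=[CH:7]C1>>C[C@:1]12C[C@H:7]1[C@@H:6](c1ccc(Cl)cc1)[N:3]=[N:4]2`. Within each pair the bonds are the same, and the products differ only in the stereocentres as written: `C[C@]12C[C@H]1N=N[C@@H]2c1ccc(Cl)cc1` for path 2 against `C[C@@]12C[C@@H]1N=N[C@@H]2c1ccc(Cl)cc1` for path 1, and `C[C@]12C[C@H]1[C@@H](c1ccc(Cl)cc1)N=N2` for path 4 against `C[C@@]12C[C@@H]1[C@@H](c1ccc(Cl)cc1)N=N2` for path 3.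

What would one say from the structures alone? The forecaster reasoned that C6 with its aryl group should go to the hydrogen-bearing C7, and that the small N4 should go to the methyl-bearing C1. It reasoned that two substituted centres would then be kept apart in the forming bond. The forecaster thought that the methyl group would also direct attack by C6 toward C7. Paths 3 and 4 were expected to come below paths 2 and 1, and this split was expected to be the larger effect. Within each pair the forecaster judged that the aryl group would lie anti to the ring methylene in paths 3 and 2, and that it would lie syn in paths 4 and 1. The syn arrangement was expected to carry a penalty.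

A convention before any energy: unless something else is named, an energy here is an electronic energy at ωB97M-V/def2-TZVP on geometries from B3LYP-D3(BJ)/def2-SVP in the gas phase, and a barrier is counted from the separated molecules. On the order of the four barriers, the blind forecast that the barriers would rise in the order path 3, path 4, path 2 and path 1 stays open: the calculation does not settle it: in rising order of the barrier in electronic energy above the separated molecules at ωB97M-V/def2-TZVP//B3LYP-D3(BJ)/def2-SVP in the gas phase: path 3, 11.2 kcal/mol, and path 4, 11.3 kcal/mol, and path 2, 11.4 kcal/mol, and path 1, 11.7 kcal/mol, about the same.

Across the whole set the calculation finds a range of 0.5 kcal/mol between the lowest and the highest value of the barrier in electronic energy above the separated molecules at ωB97M-V/def2-TZVP//B3LYP-D3(BJ)/def2-SVP in the gas phase in the series. For the pair that makes C6-C7 and N4-C1, the barrier in electronic energy above the separated molecules at ωB97M-V/def2-TZVP//B3LYP-D3(BJ)/def2-SVP in the gas phase of path 4 and that of path 3 lie 0.1 kcal/mol apart, which counts as about the same.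

Now look at the saddle points themselves. A word on terms: by bond order is meant the Wiberg bond order in the IAO basis, by charge the IAO charge, at B3LYP-D3(BJ)/def2-SVP. As to their place along the way, the transition state is early in all four paths. In path 2, on average the two forming bonds stand at 26% of their change in bond order at the transition state of path 2, and C6-C1 and N4-C7 are about equally far along at the transition state of path 2. At the transition state of path 1, C6-C1 and N4-C7 are about equally far along. Turning to the other way of joining, C6-C7 and N4-C1 are about equally far along at the transition state of path 4. The optimised structures show a synchronicity of 0.97 at the transition state of path 2, a synchronicity of 0.93 at the transition state of path 4 and a synchronicity of 0.91 at the transition state of path 3. The last of the four has a synchronicity of 0.98 at the transition state of path 1.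

The products are the remaining point. The computed values are a reaction energy of -59.9 kcal/mol in electronic energy between the separate, relaxed molecules of the two sides at ωB97M-V/def2-TZVP//B3LYP-D3(BJ)/def2-SVP in the gas phase on path 2 and a reaction energy of -60.4 kcal/mol in electronic energy between the separate, relaxed molecules of the two sides at ωB97M-V/def2-TZVP//B3LYP-D3(BJ)/def2-SVP in the gas phase on path 4. For the other two stereoisomers they are a reaction energy of -61.3 kcal/mol in electronic energy between the separate, relaxed molecules of the two sides at ωB97M-V/def2-TZVP//B3LYP-D3(BJ)/def2-SVP in the gas phase on path 3 and a reaction energy of -59.5 kcal/mol in electronic energy between the separate, relaxed molecules of the two sides at ωB97M-V/def2-TZVP//B3LYP-D3(BJ)/def2-SVP in the gas phase on path 1.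

As for naming one path among them, path 3 and path 4 lie too close to name a winner.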